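`C[S@:5]([CH2:2][CH3:9])=[N:3]C(=O)OC(F)F`

Study notes on one elimination. S5 carries a methyl group, an ethyl group and a doubly bound nitrogen, N3. The ethyl group runs from S5 through C2 to C9, and C9 holds H9. N3 carries a carbamate, and the oxygen of that carbamate ends in a difluoromethyl group.

The step as drawn: `C[S@:5]([CH2:2][CH3:9])=[N:3]C(=O)OC(F)F>>[CH2:9]=[CH2:2].C[S:5][NH:3]C(=O)OC(F)F`.

As drawn, from left to right, this step is a syn elimination of a sulfilimine over five centres, the nitrogen taking the beta hydrogen, giving an alkene and a sulfenamide.

Reading the two sides against each other, H9-N3 forms, while H9-C9 and C2-S5 break. C9-C2 rises to a double bond. The sulfur keeps its methyl group and ends singly bound to nitrogen.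

How high should the climb be? The forecaster reasoned that the carbonyl and the fluorines would pull electron density away from N3. That weaker base should raise the barrier compared with a simple sulfilimine. The forecaster argued that a sulfilimine nitrogen would still be softer and more basic than a sulfoxide oxygen. It thought the sulfur-nitrogen double bond weaker and, mistakenly, more polarized than a sulfur-oxygen bond (which is the more polar of the two), so in its view the hydrogen transfer and the departure of sulfur should both be assisted. Unsubstituted ethylene should give the developing double bond no extra stabilization. The forecaster concluded that these effects would balance.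

For the overall energy, the forecaster reasoned that one carbon-sulfur bond and one carbon-hydrogen bond would be traded for a carbon-carbon pi bond and a nitrogen-hydrogen bond. The sulfur-nitrogen double bond would also become a single bond. With no entropy credit for the two fragments, the step should be close to thermoneutral and slightly uphill.

Now the calculation. The setting, unless another is named: electronic energy, ωB97M-V/def2-TZVP//B3LYP-D3(BJ)/def2-SVP, the gas phase, with a barrier measured from the reactant at its lowest located minimum.

The saddle point comes out at a barrier of 33.8 kcal/mol above the reactant at its lowest located minimum, in electronic energy at ωB97M-V/def2-TZVP//B3LYP-D3(BJ)/def2-SVP in the gas phase.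

The blind forecast of 28.0 kcal/mol for the barrier in electronic energy above the reactant at its lowest located minimum at ωB97M-V/def2-TZVP//B3LYP-D3(BJ)/def2-SVP in the gas phase turned out 5.8 kcal/mol too low.

The count has a second starting point. Taken from there, the same saddle point carries a barrier of 33.0 kcal/mol above the minimum at the reactant end of the path, in electronic energy at ωB97M-V/def2-TZVP//B3LYP-D3(BJ)/def2-SVP in the gas phase.

Next question, the level of theory: level after level on the same structures (the saddle point and the minima on both sides, from B3LYP-D3(BJ)/def2-SVP), the barrier in electronic energy above the reactant at its lowest located minimum in the gas phase reads 22.9 kcal/mol at B3LYP-D3(BJ)/def2-SVP, 29.2 kcal/mol at M06-2X/6-311+G(d,p), 29.7 kcal/mol at M06-2X/6-31G(d), 29.2 kcal/mol at ωB97X-D/6-311+G(d,p) and 33.8 kcal/mol at ωB97M-V/def2-TZVP.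

Taking the shifts one at a time, from B3LYP-D3(BJ)/def2-SVP to M06-2X/6-311+G(d,p)//B3LYP-D3(BJ)/def2-SVP the barrier, counted from the reactant at its lowest located minimum, rises by 6.3 kcal/mol; both barriers are in electronic energy in the gas phase.

Next, from B3LYP-D3(BJ)/def2-SVP to M06-2X/6-31G(d)//B3LYP-D3(BJ)/def2-SVP the barrier, counted from the reactant at its lowest located minimum, rises by 6.8 kcal/mol; both barriers are in electronic energy in the gas phase.

Then from B3LYP-D3(BJ)/def2-SVP to ωB97X-D/6-311+G(d,p)//B3LYP-D3(BJ)/def2-SVP the barrier, counted from the reactant at its lowest located minimum, rises by 6.3 kcal/mol; both barriers are in electronic energy in the gas phase.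

Now where the step leads. The path ends with a reaction energy of -2.3 kcal/mol between the minima at the two ends of the path, in electronic energy at ωB97M-V/def2-TZVP//B3LYP-D3(BJ)/def2-SVP in the gas phase.

The geometry's own level has a reaction energy of -7.9 kcal/mol between the minima at the two ends of the path, in electronic energy at B3LYP-D3(BJ)/def2-SVP in the gas phase.

The final count gives a reaction energy of 1.7 kcal/mol between the separate, relaxed molecules of the two sides, in electronic energy at ωB97M-V/def2-TZVP//B3LYP-D3(BJ)/def2-SVP in the gas phase.

The blind forecast of 5.0 kcal/mol for the reaction energy in electronic energy between the separate, relaxed molecules of the two sides at ωB97M-V/def2-TZVP//B3LYP-D3(BJ)/def2-SVP in the gas phase turned out 3.3 kcal/mol too high.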